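`FC(F)(F)[C:7]#[N+:8][O-:2].CC/[CH:6]=[CH:1]/[N+](=O)[O-]`

Two bonds have to be made: C7-C6 forms and O2-C1 forms. What do they join? In `FC(F)(F)[C:7]#[N+:8][O-:2]` the carbon C7 carries the trifluoromethyl group and is tied through N8 to the oxide oxygen O2. In `CC/[CH:6]=[CH:1]/[N+](=O)[O-]` the carbon C6 carries the ethyl group and C1 carries the nitro group. The drawn product `CC[C@H:6]1[C:7](C(F)(F)F)=[N:8][O:2][C@@H:1]1[N+](=O)[O-]` holds a five-membered ring. In it C6-C1 drops to a single bond, and the triple link C7-N8 is drawn as a double bond. No bond has to be broken outright. At the saddle point the reacting atoms form a ring of five atoms.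

What has to be known before any height is quoted? The convention comes before the numbers: energies are given in electronic energy at B3LYP-D3(BJ)/def2-SVP in the gas phase, unless something else is named, and a barrier is counted from the separated molecules. The saddle point and the minima on both sides were optimised at that level, and every other level is a single point on those structures.

How high is the climb at the geometry's own level? The calculation finds a 7.3 kcal/mol barrier in electronic energy above the separated molecules at B3LYP-D3(BJ)/def2-SVP in the gas phase. And where does the ring product lie? The same treatment yields a reaction energy in electronic energy between the separate, relaxed molecules of the two sides at B3LYP-D3(BJ)/def2-SVP in the gas phase that comes to -46.7 kcal/mol.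

What happens to the height with the other basis set under the same name? Here in electronic energy in the gas phase, the change from B3LYP-D3(BJ)/def2-SVP to B3LYP-D3(BJ)/def2-TZVP//B3LYP-D3(BJ)/def2-SVP raises the barrier, counted from the separated molecules, by 3.4 kcal/mol. That leaves a 10.7 kcal/mol barrier in electronic energy above the separated molecules at B3LYP-D3(BJ)/def2-TZVP//B3LYP-D3(BJ)/def2-SVP in the gas phase.

What does the next name with the original basis set say? For it, in electronic energy in the gas phase, the change from B3LYP-D3(BJ)/def2-SVP to PBE0-D3(BJ)/def2-SVP//B3LYP-D3(BJ)/def2-SVP moves the barrier, counted from the separated molecules, by 0.4 kcal/mol, which counts as about the same. The height itself is a 7.7 kcal/mol barrier in electronic energy above the separated molecules at PBE0-D3(BJ)/def2-SVP//B3LYP-D3(BJ)/def2-SVP in the gas phase.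

What of the two range-separated entries? For one of them, in electronic energy in the gas phase, the change from B3LYP-D3(BJ)/def2-SVP to ωB97X-D/6-311+G(d,p)//B3LYP-D3(BJ)/def2-SVP raises the barrier, counted from the separated molecules, by 5.1 kcal/mol. For its sibling, in electronic energy in the gas phase, the change from B3LYP-D3(BJ)/def2-SVP to ωB97X-D/def2-TZVP//B3LYP-D3(BJ)/def2-SVP raises the barrier, counted from the separated molecules, by 7.3 kcal/mol.

One level remains to be asked about. For it, in electronic energy in the gas phase, the change from B3LYP-D3(BJ)/def2-SVP to M06-2X/def2-TZVP//B3LYP-D3(BJ)/def2-SVP raises the barrier, counted from the separated molecules, by 7.9 kcal/mol. The single point on the same structures returns a 15.1 kcal/mol barrier in electronic energy above the separated molecules at M06-2X/def2-TZVP//B3LYP-D3(BJ)/def2-SVP in the gas phase. Outside that comparison, ωB97M-V/def2-TZVP, which benchmarks usually find more accurate, gives this step a barrier of 12.3 kcal/mol and a reaction energy of -54.3 kcal/mol on the same geometries.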